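Start with the drawing: `C=C/[CH:1]=[N+:7](/C)[O-:3].C[C:5](C)=[CH:8]C(F)F>>C=C[C@H:1]1[N:7](C)[O:3][C@H:8](C(F)F)[C:5]1(C)C`. The nitrone `C=C/[CH:1]=[N+:7](/C)[O-:3]` carries a vinyl group and a hydrogen on C1, and N7 carries a methyl group and O3, the negatively charged end. The alkene `C[C:5](C)=[CH:8]C(F)F` has two methyl groups on C5, while C8 carries a hydrogen and the difluoromethyl group. Two bonds form, C1-C5 and O3-C8, and a ring of five atoms closes. C1-N7 and C5-C8 each drop to a single bond.

In the other member the alkene is `C[C:5](C)=[CH:8]C(F)(F)F`. The nitrone stays as drawn, the two methyl groups stay on C5, and a trifluoromethyl group stands on C8. A fluorine atom has replaced the one hydrogen of the group. The change therefore sits right next to the reacting atoms: the group hangs directly on C8, an atom that gains a bond. Both members are taken through an endo transition state.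

The forecaster reasoned that O3 would be the nucleophilic end of the dipole. The forecaster reasoned that the fluorinated group would make C8 a good acceptor for that oxygen, which is probably mistaken, since such a group usually makes the far carbon, C5, the electrophilic end. It expected the trifluoromethyl group to withdraw electrons more strongly than the difluoromethyl group. That extra pull should lower the barrier of the trifluoromethyl member. The forecaster judged that the size of the trifluoromethyl group would take back part of this gain. The forecaster concluded that the trifluoromethyl member would have the lower barrier, and it guessed a gap between the two.

The level is ωB97M-V/def2-TZVP//B3LYP-D3(BJ)/def2-SVP in the gas phase, the energies are given in electronic energy and a barrier is counted from the separated molecules, unless something else is named. For the two barriers: the blind forecast that the trifluoromethyl member would have the lower barrier does not hold: the barrier in electronic energy above the separated molecules at ωB97M-V/def2-TZVP//B3LYP-D3(BJ)/def2-SVP in the gas phase for the difluoromethyl member, 19.2 kcal/mol, is lower than that for the trifluoromethyl member, 20.4 kcal/mol. The blind forecast of 1.5 kcal/mol for the gap by which the trifluoromethyl member would lie below the other, both barriers taken in electronic energy above the separated molecules at ωB97M-V/def2-TZVP//B3LYP-D3(BJ)/def2-SVP in the gas phase, came out 2.7 kcal/mol too large. Set side by side, the barrier in electronic energy above the separated molecules at ωB97M-V/def2-TZVP//B3LYP-D3(BJ)/def2-SVP in the gas phase of the difluoromethyl member lies 1.2 kcal/mol below that of the trifluoromethyl member.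

What do the transition states themselves look like? The bond orders are of Wiberg's kind, in the IAO basis, at B3LYP-D3(BJ)/def2-SVP. The changed group hangs on C8. The bond to ask about is O3-C8, and then C1-C5. Each member has its own balance between the two: O3-C8 and C1-C5 are about equally far along at the transition state of the difluoromethyl member, and C1-C5 and O3-C8 are about equally far along at the transition state of the trifluoromethyl member. Across the pair, the two members are about the same in the mean share of their change in bond order that the two forming bonds have made, the share of its change in bond order that C1-C5 has made, the share of its change in bond order that O3-C8 has made and the synchronicity, all at the transition state. Along the path, the transition state is central in both members.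

The product side comes next: the reaction energy in electronic energy between the separate, relaxed molecules of the two sides at ωB97M-V/def2-TZVP//B3LYP-D3(BJ)/def2-SVP in the gas phase for the trifluoromethyl member, -28.3 kcal/mol, and that for the difluoromethyl member, -28.9 kcal/mol, are about the same. A second pair of barriers closes the comparison: the barrier in electronic energy above the separated molecules at B3LYP-D3(BJ)/def2-SVP in the gas phase for the difluoromethyl member, 13.3 kcal/mol, is lower than that for the trifluoromethyl member, 14.6 kcal/mol.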